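`C[C:1](C)=[N+:8]=[N-:4].C/[CH:6]=[CH:9]\C=O`

Notes to self on this step, structures only to begin with. In the diazo partner, C1 carries two methyl groups and is double-bonded to N8, which wears the formal plus charge; N8 is joined in turn to the terminal N4, which wears the formal minus charge. In the alkene partner, C6 carries a methyl group and one hydrogen, C9 carries an aldehyde group and one hydrogen, and the two groups are drawn cis across C9-C6. Here is the step as drawn: `C[C:1](C)=[N+:8]=[N-:4].C/[CH:6]=[CH:9]\C=O>>C[C:1]1(C)[N:8]=[N:4][C@H:6](C)[C@@H:9]1C=O`.

As drawn, from left to right, this step is a 1,3-dipolar cycloaddition of a diazo compound to an alkene.

Reading the two sides against each other: C1-C9 forms and N4-C6 forms, so two bonds form, and C1, N8, N4, C6 and C9 close into a ring. C1-N8 drops to a single bond, and C9-C6 drops to a single bond. The formal charges are gone from the drawing on the right, C1 still has both methyl groups, C6 its methyl group and C9 its aldehyde group.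

Two conventions go down here for later. Unless something else is named, an energy here is an electronic energy at B3LYP-D3(BJ)/def2-SVP in the gas phase and a barrier is counted from the complex of the two partners. By bond order is meant the Wiberg bond order in the IAO basis, by charge the IAO charge.

The path runs in one stage. The pairs to keep an eye on are C1 with C9 and N4 with C6. 26% of the way along the stretch of the path in which the bonds change, the electronic energy at B3LYP-D3(BJ)/def2-SVP in the gas phase lies 10.8 kcal/mol above the complex of the two partners; C1-C9 measures 2.52 Å (bond order 0.13), N4-C6 measures 2.29 Å (0.20).

At the transition state the reacting atoms form a ring of five atoms, and the aldehyde group on C9 is s-trans, with its oxygen on the side of its bond to C9 away from the double bond C9-C6. Where on the stretch does the transition state lie? The transition state lies at 45% of the stretch of the path in which the bonds change. And what do C1-C9 and N4-C6 measure at that point? 45% of the way along the stretch of the path in which the bonds change, the electronic energy at B3LYP-D3(BJ)/def2-SVP in the gas phase lies 13.8 kcal/mol above the complex of the two partners; C1-C9 measures 2.32 Å (bond order 0.29), N4-C6 measures 2.09 Å (0.40).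

How high is that climb? The calculation gives a barrier that comes to 13.8 kcal/mol above the complex of the two partners, in electronic energy at B3LYP-D3(BJ)/def2-SVP in the gas phase. Right beside it sits a barrier that comes to 14.2 kcal/mol above the complex of the two partners, in electronic energy at ωB97M-V/def2-TZVP//B3LYP-D3(BJ)/def2-SVP in the gas phase.

Is the transition state early or late? Early or late is judged here by the bond orders: on average the two forming bonds have come 35% of their way at the transition state (early under 40%, late over 60%), which makes it early; the place on the way, in per cent of the stretch, is a second measure.

Then look again at C1-C9 and N4-C6. 76% of the way along the stretch of the path in which the bonds change, the electronic energy at B3LYP-D3(BJ)/def2-SVP in the gas phase lies 1.3 kcal/mol above the complex of the two partners; C1-C9 measures 1.97 Å (bond order 0.67), N4-C6 measures 1.74 Å (0.78). The point at 76% of that stretch is not the path's end: its energy stands 23.6 kcal/mol above the minimum at the product end of the path. In the calculation the step has a reaction energy that comes to -22.3 kcal/mol between the minima at the two ends of the path, in electronic energy at B3LYP-D3(BJ)/def2-SVP in the gas phase. This step's reaction energy is better taken from ωB97M-V/def2-TZVP, which on the same geometries gives -33.2 kcal/mol.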